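Start with the groups in `COC[C@H:7](C)[OH:8].COC[N:9]=[CH2:5]>>COC[C:7](C)=[O:8].COC[NH:9][CH3:5]`. C7 carries a methyl group, a methoxymethyl group, the hydroxyl oxygen O8 and H7, and H8 sits on O8. N9 carries a second methoxymethyl group and is double-bonded to C5, a methylene end.

As drawn, from left to right, this step is an uncatalysed transfer of two hydrogens from an alcohol to an imine.

Two bonds form, H7-C5 and H8-N9, and two break, H7-C7 and O8-H8. C7-O8 rises to a double bond and C5-N9 drops to a single bond, which leaves a ketone and an amine.

The forecaster pictured both hydrogens moving through one cyclic transition state with no catalyst, metal or charged species to help. It reasoned that moving H7 as a hydride has to pay for polarizing the carbon-hydrogen bond on C7 and the carbon-nitrogen double bond. That price should dominate the barrier of a neutral transfer. It thought the oxygen of the methoxymethyl group on N9 would withdraw electrons and make C5 a better hydride acceptor. The forecaster reasoned that adding two hydrogens across a terminal carbon-nitrogen double bond releases more energy than adding them across the carbon-oxygen double bond of a ketone. Moving them from the alcohol to the imine should then run clearly downhill.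

How high is the climb? Here the level is ωB97M-V/def2-TZVP//B3LYP-D3(BJ)/def2-SVP in the gas phase, energies are told in electronic energy and a barrier is measured from the separated molecules, save where something else is named. For this step the calculation finds a barrier of 29.2 kcal/mol in electronic energy above the separated molecules at ωB97M-V/def2-TZVP//B3LYP-D3(BJ)/def2-SVP in the gas phase. On the height of the barrier, the blind forecast of 34.0 kcal/mol for the barrier in electronic energy above the separated molecules at ωB97M-V/def2-TZVP//B3LYP-D3(BJ)/def2-SVP in the gas phase was 4.8 kcal/mol too high.

Now the kinds of energy, one at a time, for the same saddle point. The next rung is a barrier of 27.0 kcal/mol in electronic energy with zero-point energy above the separated molecules at ωB97M-V/def2-TZVP//B3LYP-D3(BJ)/def2-SVP in the gas phase. Then comes a barrier of 26.4 kcal/mol in enthalpy above the separated molecules at ωB97M-V/def2-TZVP//B3LYP-D3(BJ)/def2-SVP in the gas phase.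

The free energy of activation is the gap in Gibbs free energy between the saddle point and the starting molecules. The calculation reports a barrier of 39.4 kcal/mol in free energy (harmonic, 1 atm) above the separated molecules at ωB97M-V/def2-TZVP//B3LYP-D3(BJ)/def2-SVP in the gas phase. The low-mode treatment brings a barrier of 40.2 kcal/mol in free energy (low modes after Grimme, 1 atm) above the separated molecules at ωB97M-V/def2-TZVP//B3LYP-D3(BJ)/def2-SVP in the gas phase. Changing the standard state brings a barrier of 37.5 kcal/mol in free energy (harmonic, 1 M) above the separated molecules at ωB97M-V/def2-TZVP//B3LYP-D3(BJ)/def2-SVP in the gas phase. The same change on the low-mode treatment brings a barrier of 38.3 kcal/mol in free energy (low modes after Grimme, 1 M) above the separated molecules at ωB97M-V/def2-TZVP//B3LYP-D3(BJ)/def2-SVP in the gas phase.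

Next, the same geometries under other methods. One set of structures, the saddle point and the minima on both sides as optimised at B3LYP-D3(BJ)/def2-SVP, gives a barrier in electronic energy above the separated molecules in the gas phase of 17.7 kcal/mol at B3LYP-D3(BJ)/def2-SVP, 24.1 kcal/mol at B3LYP-D3(BJ)/def2-TZVP, 27.1 kcal/mol at ωB97X-D/def2-TZVP and 29.2 kcal/mol at ωB97M-V/def2-TZVP. Set against the geometry's own level, from B3LYP-D3(BJ)/def2-SVP to B3LYP-D3(BJ)/def2-TZVP//B3LYP-D3(BJ)/def2-SVP the barrier, counted from the separated molecules, rises by 6.4 kcal/mol; both barriers are in electronic energy in the gas phase. The second functional tells a parallel story: from B3LYP-D3(BJ)/def2-SVP to ωB97X-D/def2-TZVP//B3LYP-D3(BJ)/def2-SVP the barrier, counted from the separated molecules, rises by 9.4 kcal/mol; both barriers are in electronic energy in the gas phase.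

Solvent comes last. The barrier, counted from the separated molecules, moves by 1.0 kcal/mol on the way from the gas phase into a conductor-like polarizable continuum model of acetonitrile, at B3LYP-D3(BJ)/def2-SVP, in electronic energy: the two values count as about the same. Then, the barrier, counted from the separated molecules, moves by 0.5 kcal/mol on the way from the gas phase into the SMD (solvation model based on density) continuum model of acetonitrile, at B3LYP-D3(BJ)/def2-SVP, in electronic energy: the two values count as about the same. For the second medium, the barrier, counted from the separated molecules, moves by 0.6 kcal/mol on the way from the gas phase into a conductor-like polarizable continuum model of toluene, at B3LYP-D3(BJ)/def2-SVP, in electronic energy: the two values count as about the same. Finally, the barrier, counted from the separated molecules, moves by 0.3 kcal/mol on the way from the gas phase into the SMD (solvation model based on density) continuum model of toluene, at B3LYP-D3(BJ)/def2-SVP, in electronic energy: the two values count as about the same.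

Where does the step lead? The path shows a reaction energy that comes to -11.6 kcal/mol in electronic energy between the minima at the two ends of the path at B3LYP-D3(BJ)/def2-SVP in the gas phase. It also shows a reaction energy that comes to -11.2 kcal/mol in electronic energy between the minima at the two ends of the path at ωB97M-V/def2-TZVP//B3LYP-D3(BJ)/def2-SVP in the gas phase. The two sides give a reaction energy that comes to -10.7 kcal/mol in electronic energy between the separate, relaxed molecules of the two sides at ωB97M-V/def2-TZVP//B3LYP-D3(BJ)/def2-SVP in the gas phase. The blind forecast of -8.0 kcal/mol for the reaction energy in electronic energy between the separate, relaxed molecules of the two sides at ωB97M-V/def2-TZVP//B3LYP-D3(BJ)/def2-SVP in the gas phase was 2.7 kcal/mol too high.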